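The problem as set: the oxetane `C[C@H]1CCO1` gives up two hydrogen atoms from one ring carbon, as written in `C[C@H]1C[CH2:4][O:6]1>>C[C@H]1C[C-:4]=[O+:6]1.[H][H]`. How high is the barrier above the reactant, and what are the H4a-H4b, C4-H4a and C4-H4b distances at the transition state? The convention for the answer comes next. The data set of Grambow, Pattanaik and Green gives the saddle point and the energies at B97-D3/def2-mSVP: electronic energies in the gas phase, each side as the set optimised it, the molecules of a side together as one complex. Ours, at B3LYP-D3(BJ)/def2-SVP on the set's geometries, are the bond orders (Wiberg, IAO basis), the IAO charges and any energy named at that level. The set checked that the motion of the imaginary mode fits the bonds that change, and it reports no path followed down from the saddle point.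

Which bonds change? In the reactant, C4 is the ring methylene carbon next to O6, and it carries both H4a and H4b. In the product drawing C4 has neither hydrogen, and H4a and H4b are bonded to each other. C4-H4a breaks, C4-H4b breaks, and H4a-H4b forms. The product is drawn with a double bond between C4 and O6, a negative formal charge on C4 and a positive one on O6.

What kind of transition state? The reacting atoms C4, H4a and H4b form a ring of three atoms.

How high would one put the barrier from the structures alone? The forecaster reasoned that two bonds from carbon to hydrogen are given up for one bond between the hydrogens. It reasoned that donation from the oxygen lone pair should steady the carbene carbon, while the small ring should work against that. It expected the reverse reaction, insertion of the carbene into the hydrogen molecule, to need a real barrier of its own. The forward barrier was expected to be the reaction energy plus that reverse barrier.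

What shape would one give the three-atom ring? The forecaster pictured the hydrogen molecule lying side-on to the carbene carbon. One hydrogen should then stay close to C4, and the other should sit much further off. It assumed that H4a was the distant one.

Now the energies. The calculation finds a reaction energy of 69.2 kcal/mol. For the way back there is a reverse barrier of 12.8 kcal/mol above the products' complex. The forward direction has a barrier above the reactant that comes to 82.0 kcal/mol. The blind forecast of 91.0 kcal/mol for the barrier was 9.0 kcal/mol too high.

Where do the hydrogens sit? The optimised saddle point shows lengths of 1.05 Å for H4a-H4b and 1.91 Å for C4-H4a and 1.21 Å for C4-H4b at the transition state. On the distant hydrogen: the forecast of 1.65 Å for C4-H4a was 0.26 Å too short. The forecast of 1.25 Å for C4-H4b was 0.04 Å too long, which counts as a hit.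

The answer: a barrier of 82.0 kcal/mol above the reactant at B97-D3/def2-mSVP; H4a-H4b at 1.05 Å and C4-H4a at 1.91 Å and C4-H4b at 1.21 Å at the transition state. A second calculation, at the more reliable ωB97M-V/def2-TZVP//B3LYP-D3(BJ)/def2-SVP, gives this step a forward barrier of 90.6 kcal/mol.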